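At the reactant end of the path stands `C[C-:1](C)/[NH+:8]=[N:7]\[CH2:2][CH3:4]`. C1 carries a formal negative charge and two methyl groups, and it is bonded to N8. N8 bears a hydrogen and a formal positive charge and is drawn with a double bond to N7. On the other side of N7 hangs an ethyl group: the methylene carbon C2 and, on it, the methyl carbon C4.

The product is `C[C:1](C)([NH:8][N:7]=[CH2:2])[CH3:4]`. Here C4 is attached to C1, which now holds three methyl groups and no formal charge. C2 has kept its two hydrogens and is drawn with a double bond to N7, and N8 is neutral. The whole change is `C[C-:1](C)/[NH+:8]=[N:7]\[CH2:2][CH3:4]>>C[C:1](C)([NH:8][N:7]=[CH2:2])[CH3:4]`.

Read off the drawings, a methyl group moves across the chain. C1-C4 forms. C4-C2 breaks. In the drawings the double bond moves from between the two nitrogen atoms to C2 and N7.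

Several things are open. How high is the barrier for handing a methyl group from one carbon to another? Where on the path does the transition state lie? Does the path pass through any resting place between the two ends? How do the two bonds to C4 stand at given points of the way?

To speak of heights and of bond orders, two conventions are needed: energies are given in electronic energy at B3LYP-D3(BJ)/def2-SVP in the gas phase, unless something else is named, and a barrier is counted from the minimum at the reactant end of the path, and the charges are IAO charges and the bond orders are of Wiberg's kind, in the IAO basis.

The shape of the path comes next, and here the path runs in one stage.

Now to the wandering methyl carbon itself, held between C2 and C1. The thing to look at is its distance to each of the two carbons. In the calculation, 27% into the stretch of the path in which the bonds change, the electronic energy at B3LYP-D3(BJ)/def2-SVP in the gas phase stands at 41.7 kcal/mol above the minimum at the reactant end of the path; C1-C4 is 2.40 Å long (bond order 0.21), C4-C2 is 1.98 Å long (0.73).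

Where is the top of the climb? According to the computed path, the transition state comes at 43% of the stretch of the path in which the bonds change, and judged by how far the bond changes have come, the transition state is central.

How far has each of the two bonds to C4 come along the way? For the bond that is given up, C4-C2 is half changed at 41% of the stretch of the path in which the bonds change. For the new one, C1-C4 is half changed at 49% of that stretch.

Beyond the top, the same two distances and bond orders are again what to look at. There, 51% into the stretch of the path in which the bonds change, the electronic energy at B3LYP-D3(BJ)/def2-SVP in the gas phase stands at 45.7 kcal/mol above the minimum at the reactant end of the path; C1-C4 is 2.24 Å long (bond order 0.52), C4-C2 is 2.21 Å long (0.36).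

There remains the height of the barrier. The path's own level yields a 46.8 kcal/mol barrier in electronic energy above the minimum at the reactant end of the path at B3LYP-D3(BJ)/def2-SVP in the gas phase. A second energy on the same geometries comes out as a 46.7 kcal/mol barrier in electronic energy above the minimum at the reactant end of the path at ωB97M-V/def2-TZVP//B3LYP-D3(BJ)/def2-SVP in the gas phase.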